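What the forecaster could see: the structures, the bonds that change, the level, the medium and the question. What it could not see: any number of the calculation.

The drawing first: `C[N:2]=[N+:5]=[N-:6].C[C:3](C=O)=[CH2:1]>>C[N:2]1[N:5]=[N:6][CH2:1][C@:3]1(C)C=O`. The step drawn here, read from left to right, is a 1,3-dipolar cycloaddition of an azide to an alkene. Partner A is `C[N:2]=[N+:5]=[N-:6]`, which bears N2, N5 and N6, and partner B is `[CH2:1]=[C:3](C)C=O`, which bears C1 and C3.

Reading the labels: N2 is the nitrogen bearing the methyl group, N5 the central nitrogen and N6 the terminal one. C1 is the methylene end of the double bond. C3 is the inner carbon, bearing a methyl group and the aldehyde group. Two bonds form, N2-C3 and N6-C1. The product ring holds N2, N5, N6, C1 and C3, five atoms in all. C3-C1 drops to a single bond, and N2-N5 does too.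

The forecaster reasoned that the highest occupied orbital of partner A would meet the lowest unoccupied orbital of partner B. It reasoned that the largest coefficients of those orbitals would sit on N6 and C1, but it was mistaken about N6: the highest occupied orbital of an azide is largest on the substituted nitrogen, here N2. On the forecaster's premise, N6-C1 should be the better developed bond, and N2-C3 should trail it. The forecaster thought the methyl group on C3 would stretch N2-C3 further. Both forming bonds were expected to be long at the transition state, with N2-C3 the longer. The forecaster reasoned that partner A would have to bend away from linear, and that this bending would set the height of the barrier. The forecaster pictured an early transition state, with the carbon-carbon double bond only slightly stretched.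

Now the calculation. The path has a single stage. At the saddle point on this path, the aldehyde's carbonyl group is s-trans to the C3-C1 double bond, and the reacting atoms form a ring of five atoms. The optimised structure has an N6-C1 distance of 2.04 Å at the transition state. The forecast of 2.10 Å for N6-C1 turned out 0.06 Å too long, which counts as a hit. Its partner bond sits at an N2-C3 distance of 2.19 Å. The forecast of 2.40 Å for N2-C3 turned out 0.21 Å too long. For scale, compare an N2-C3 distance of 1.48 Å at the product end of the path and an N6-C1 distance of 1.48 Å.

Energies next. The setting, unless another is named: electronic energy, ωB97M-V/def2-TZVP//B3LYP-D3(BJ)/def2-SVP, the gas phase, with a barrier measured from the separated molecules. Costs first: the electronic distortion energy of partner A at B3LYP-D3(BJ)/def2-SVP in the gas phase, 23.1 kcal/mol, is larger than that of partner B, 7.5 kcal/mol. Against these costs stands an electronic interaction energy of -18.9 kcal/mol between the two distorted partners at the transition state at B3LYP-D3(BJ)/def2-SVP in the gas phase. The 23.1 kcal/mol of electronic energy to distort partner A, the 7.5 kcal/mol of electronic energy to distort partner B and the electronic interaction energy of -18.9 kcal/mol between them add up to the barrier of 11.7 kcal/mol in electronic energy above the separated molecules at B3LYP-D3(BJ)/def2-SVP in the gas phase. On the same geometries, the climb comes out as a barrier of 17.9 kcal/mol at ωB97M-V/def2-TZVP//B3LYP-D3(BJ)/def2-SVP in the gas phase, in electronic energy, above the separated molecules. The blind forecast of 19.5 kcal/mol for the barrier in electronic energy above the separated molecules at ωB97M-V/def2-TZVP//B3LYP-D3(BJ)/def2-SVP in the gas phase turned out 1.6 kcal/mol too high, which counts as a hit. For the whole step, the calculation has a -28.0 kcal/mol reaction energy at ωB97M-V/def2-TZVP//B3LYP-D3(BJ)/def2-SVP in the gas phase, in electronic energy, between the separate, relaxed molecules of the two sides.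

Then the orbitals of the separated partners: the gap from the HOMO of partner A to the LUMO of partner B at B3LYP-D3(BJ)/def2-SVP, 5.3 eV, is smaller than the gap from the HOMO of partner B to the LUMO of partner A at B3LYP-D3(BJ)/def2-SVP, 6.3 eV.

On to the electrons at the saddle point. Charges are IAO charges and bond orders are Wiberg bond orders in the IAO basis, at B3LYP-D3(BJ)/def2-SVP. Between the partners, the calculation has a net charge of 0.00 e on partner A at the transition state and a net charge of 0.00 e on partner B at the transition state. The new bonds carry a bond order of 0.28 for N2-C3 at the transition state and a bond order of 0.43 for N6-C1. The multiple bonds of the two partners show a bond order of 1.45 for N2-N5, a bond order of 1.45 for C3-C1 and a bond order of 2.05 for N5-N6.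

How far has the step come at this point? N2-C3 stands at 30% of its change in bond order, and N6-C1 stands at 43% of its change in bond order. On average the two forming bonds stand at 36% of their change in bond order. The two bonds also have a synchronicity of 0.82 at the transition state. As for the look of the transition state, the blind forecast that the transition state would be early holds: the transition state is early.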